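Let us start with what you can read off the drawing of `C#[C:8][C:3](=O)[N:5]=[C:6]=N`. C3 is a carbonyl carbon. On one side it carries C8, the inner carbon of a terminal ethynyl group; on the other side it carries N5. N5 is doubly bonded to C6, and C6 is doubly bonded again to a terminal nitrogen that holds one hydrogen. So you have an acyl group attached to a cumulated chain of nitrogen, carbon and nitrogen.

Now look at the product, `[H]/N=[C:6](/[C:8]#C)[N:5]=[C:3]=O`. Where has the ethynyl group gone? It sits on C6. The bond C3-C8 breaks and the bond C6-C8 forms, so the ethynyl group migrates from the carbonyl carbon across N5 to the next carbon. What happens to the bonds in between? C3-N5 rises to a double bond, which leaves C3 in the middle of a cumulated nitrogen, carbon and oxygen unit. N5-C6 drops to a single bond, and C6 keeps its double bond to the outer nitrogen as an imine. Which atoms take part at the saddle point? C3, N5, C6 and C8, and there they form a ring of four atoms.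

The saddle point and the minima on both sides of it were optimised at B3LYP-D3(BJ)/def2-SVP; every other level enters as a single point on those structures. That leaves you with questions. How high is the barrier of this migration? How far does the number differ when another level is used? What does the dispersion term do to it?

Before any energy you need the convention: unless something else is named, an energy here is an electronic energy at B3LYP-D3(BJ)/def2-SVP in the gas phase, and a barrier is counted from the minimum at the reactant end of the path.

Take the shifts one level at a time, beginning with the dispersion term. In the calculation, at B3LYP-D3(BJ)/def2-SVP, in electronic energy, the D3(BJ) dispersion term moves the barrier, counted from the minimum at the reactant end of the path, by 0.4 kcal/mol, which counts as about the same. And with another level on the same structures? Here, set against B3LYP-D3(BJ)/def2-SVP, M06-2X/def2-TZVP//B3LYP-D3(BJ)/def2-SVP raises the barrier, counted from the minimum at the reactant end of the path, by 2.8 kcal/mol, both in electronic energy in the gas phase. For the remaining level, set against B3LYP-D3(BJ)/def2-SVP, ωB97M-V/def2-TZVP//B3LYP-D3(BJ)/def2-SVP moves the barrier, counted from the minimum at the reactant end of the path, by 0.9 kcal/mol, which counts as about the same, both in electronic energy in the gas phase.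

Now you can have the barriers themselves, in that order of levels. As computed, the barrier in electronic energy above the minimum at the reactant end of the path in the gas phase, always with the saddle point and the minima on both sides as optimised at B3LYP-D3(BJ)/def2-SVP, comes to 51.0 kcal/mol at B3LYP-D3(BJ)/def2-SVP, 51.4 kcal/mol at B3LYP/def2-SVP, 53.7 kcal/mol at M06-2X/def2-TZVP and 51.8 kcal/mol at ωB97M-V/def2-TZVP.

What about the energy of the reaction as a whole? At the geometry's own level the migration comes with a -11.6 kcal/mol reaction energy in electronic energy between the minima at the two ends of the path at B3LYP-D3(BJ)/def2-SVP in the gas phase. Leaving out the dispersion term gives a -11.4 kcal/mol reaction energy in electronic energy between the minima at the two ends of the path at B3LYP/def2-SVP//B3LYP-D3(BJ)/def2-SVP in the gas phase. The next single point yields a -11.3 kcal/mol reaction energy in electronic energy between the minima at the two ends of the path at M06-2X/def2-TZVP//B3LYP-D3(BJ)/def2-SVP in the gas phase. The final one returns a -11.5 kcal/mol reaction energy in electronic energy between the minima at the two ends of the path at ωB97M-V/def2-TZVP//B3LYP-D3(BJ)/def2-SVP in the gas phase.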